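`c1(OC)ccc(cc1)-c1c(noc1NC(C1CC1)=O)-c1c([c:6]c(OC[CH:9]=[CH2:5])c(c1)C(C)C)O`

What does it cost to join C6 to C9? I write the step down: `c1(OC)ccc(cc1)-c1c(noc1NC(C1CC1)=O)-c1c([c:6]c(OC[CH:9]=[CH2:5])c(c1)C(C)C)O>>O(c1ccc(-c2c(NC(=O)C3CC3)onc2-c2c(O)[c:6]3c(OC[C@@H:9]3[CH2:5])c(c2)C(C)C)cc1)C`. In the reactant, C6 is a carbon of the benzene ring that bears the isopropyl group. It carries no hydrogen and has one open valence. One neighbour in the ring bears the hydroxyl group. The other neighbour bears the oxygen of the allyl ether. What happens here is an attack of an aryl radical on an allyl group that closes a five-membered ring.

Now the bookkeeping. C9-C6 forms. C5-C9 becomes single. No bond breaks as drawn. C9 keeps its hydrogen. In the product, C5 is a methylene carbon with the open valence. The product also carries a new five-membered ring fused to the benzene ring.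

Two questions come next. How far apart are C9 and C6 at the saddle point? How much has C5-C9 stretched there? I begin with the double bond: the drawing has C5-C9 of length 1.32 Å at the start of the path. Next comes C9-C6 measuring 2.36 Å in the transition state, beside a C5-C9 distance of 1.34 Å at the saddle. The closed ring shows a C9-C6 length of 1.52 Å at the product end, beside C5-C9 measuring 1.48 Å at the path's end.

What remains is the height of the climb, and where the step finishes. For the energies, the zero is the starting minimum, in gas-phase free energy (low modes after Grimme, 298 K, 1 atm). The neural network potential OrbMol v2 supplied the coordinates and energies. The calculation finds a 2.3 kcal/mol barrier. The step as a whole comes to a reaction energy of -35.2 kcal/mol from one end of the path to the other. The barrier belongs to one initial conformer. The potential was fitted to ωB97M-V in def2-TZVPD.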